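We begin with what sits on the reacting atoms in the drawing: `c1c(cc([C@H](O)[C@@H]2[C@H]3[C@H](CC[C@H](CC3=C(C)C2=O)[C:9](=[CH2:2])C(=O)OC)C)cc1C(F)(F)F)C(F)(F)F.C[C:5](C)C>>C(OC)(=O)[C:9]([C@@H]1CC[C@H](C)[C@@H]2[C@@H]([C@H](c3cc(C(F)(F)F)cc(c3)C(F)(F)F)O)C(=O)C(C)=C2C1)[CH2:2][C:5](C)(C)C`. C2 is a methylene carbon with two hydrogens, double-bonded to C9. C9 carries the ester group and a ring carbon. C5 is the radical centre of the tert-butyl radical and bears three methyl groups. In the drawing C2-C5 forms, C2-C9 falls to a single bond, and the unpaired electron sits on C9 in the product.

The change drawn is an attack of a carbon radical at the methylene carbon of an alkene that bears a carbonyl group.

From the structures one would expect polar charge transfer from the radical to the alkene to help the transition state. The forecaster reasoned that the three methyl groups raise the singly occupied orbital of the radical, and that the ester group lowers the acceptor orbital of the alkene. It expected a clearly exothermic step, and it expected an early transition state with a long forming bond. The substituent on C9 should hinder the approach only mildly, and the methyl groups of the radical should pay some penalty. The forecaster reasoned that the large substrate can bind the radical by dispersion. It expected some of that binding to be lost at the saddle point, and it expected a barrier raised by that loss.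

Now we look at the geometries. The alkene shows C2-C9 measuring 1.33 Å at the start of the path. The saddle point has C2-C5 measuring 2.33 Å at the saddle point and C2-C9 at 1.35 Å at the transition state. As to the forming bond, the forecast of 2.34 Å for C2-C5 ended up 0.01 Å too long. In the product we read C2-C5 at 1.56 Å at the path's end and C2-C9 at 1.49 Å in the path's last minimum.

How high is the climb?

The origin of both geometries and energies is OrbMol v2, which is a neural network potential. Values are gas-phase electronic energy, counted from the complex of the two partners. For this step we find a barrier that comes to 1.6 kcal/mol. The blind forecast of 6.5 kcal/mol for the barrier came out 4.9 kcal/mol too high. Only one starting arrangement and conformer of the partners was followed.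

Where does the step come out? We arrive at a reaction energy that comes to -27.4 kcal/mol from start to end of the path. The potential was fitted to ωB97M-V with def2-TZVPD.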